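In `C1CC1[N+:9](=[CH2:8])[O-:6].C[C:3]([N+](=O)[O-])=[CH2:2]>>C[C@@:3]1([N+](=O)[O-])[CH2:8][N:9](C2CC2)[O:6][CH2:2]1`, the new bonds are C8-C3 and O6-C2, and C8-N9 and C3-C2 each drops to a single bond. As drawn, from left to right, this step is a 1,3-dipolar cycloaddition of a nitrone to an alkene. On the left stands the nitrone `[CH2:8]=[N+:9]([O-:6])C1CC1`: N9 carries the formal positive charge, a cyclopropyl group, a double bond to the methylene carbon C8, and O6, which bears the formal negative charge. Its partner is the alkene `[CH2:2]=[C:3](C)[N+](=O)[O-]`, in which C2 is a methylene end with two hydrogens and C3 bears a methyl group and a nitro group. On the right stands `C[C@:3]1([N+](=O)[O-])[CH2:2][O:6][N:9](C2CC2)[CH2:8]1`, a saturated ring of five atoms that runs from O6 through C2, C3, C8 and N9 back to O6. In this ring, C8 is a methylene carbon between N9 and C3, and C2 is a methylene carbon between C3 and O6. C3 is bonded to the methyl group, the nitro group, C2 and C8, and it is drawn as a stereocentre of defined configuration. N9 and O6 carry no formal charge on this side. One set of geometries, optimised at B3LYP-D3(BJ)/def2-SVP, serves both levels; a reaction energy is the difference between the separate, relaxed molecules of the two sides; electronic energies in the gas phase are used throughout. This step's reaction energy reads -29.8 kcal/mol at B3LYP-D3(BJ)/def2-SVP and -23.5 kcal/mol at B3LYP-D3(BJ)/def2-TZVP, a shift of +6.3 kcal/mol. Within the class, over 482 counted steps, the median shift is +7.3 kcal/mol and eight of ten fall between +6.2 kcal/mol and +8.4 kcal/mol; among those counted, this step lies inside that span. Given a further step of the class, add 7.3 kcal/mol to the value at B3LYP-D3(BJ)/def2-SVP, and the result estimates that step's reaction energy at B3LYP-D3(BJ)/def2-TZVP, allowing 1.1 kcal/mol (how far that span reaches from its median); what the margin covers is the shift's spread among the counted steps, not the error of either level. This step by the rule: -29.8 kcal/mol plus 7.3 kcal/mol comes to -22.5 kcal/mol; at B3LYP-D3(BJ)/def2-TZVP the calculation gives -23.5 kcal/mol, 1.0 kcal/mol away, inside the margin. With the geometries unchanged, a better level, ωB97M-V/def2-TZVP, gives this step a reaction energy of -34.6 kcal/mol.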